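`C(O)(c1cn(C2CC2)c2c(c1=O)c[c:5]([c:1]([cH:6]2)-[c:10]1[c:4]([CH3:3])nc(C)c[cH:7]1)[F:2])=O`

The bond C1-C10 is the moving part of this molecule, and it joins a fluorinated quinolone ring system to a pyridine ring carrying two methyl groups: `C(O)(c1cn(C2CC2)c2c(c1=O)c[c:5]([c:1]([cH:6]2)-[c:10]1[c:4]([CH3:3])nc(C)c[cH:7]1)[F:2])=O`. The energies and geometries are those of a neural network potential named OrbMol v2. Next to the axis, C6 bears a hydrogen, C5 bears a fluorine, C7 bears a hydrogen and C4 bears a methyl group. What happens here is a biaryl-type turn through the plane. In the flat form C5 lines up with C7, and C6 with C4. A second flat form, C5 beside C4, was left out. The cyclopropyl group on the quinolone nitrogen, the ketone and the carboxylic acid all lie away from the axis, and the pyridine nitrogen sits beside C4.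

Given only the drawing and the motion, the forecaster first looked at the start and took the methyl group on C4 as the main demand on space, with the fluorine on C5 adding a lesser one and some electrostatic repulsion toward the edge of the pyridine ring. Conjugation pulled toward a common plane, but the forecaster judged that it could not overcome two ortho groups, and a strong twist was foreseen. The case was read as a biaryl with one methyl group and one small ortho partner. The passage in question was judged the easier of the two, as fluorine and methyl lay on opposite edges. Two separate contacts were held to set the barrier, the methyl group on C4 pressed against the hydrogen on C6 being the heavier, and fluorine against the hydrogen on C7 the milder and perhaps even faintly attractive. Splaying of the angles at C1 and C10, stretching of the bond and regained conjugation were credited with relieving part of the cost. The cyclopropyl group was thought to buttress the region near C6 a little, which nudged the final estimate upward.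

The potential imitates ωB97M-V in def2-TZVPD. The calculation followed the turn from one minimum across the transition state to the next, and the geometry comes first. The twist of one ring against the other goes from about 55° in the form it leaves to 0° at the saddle point and to about 55° in the form it reaches. The guess for the twist at the start, 62°, lay about 7° too wide. The dihedral angle C5-C1-C10-C4 measures 180° at the saddle point. C1-C10 is 1.48 Å in the form it leaves, 1.50 Å at the saddle point and 1.48 Å in the form it reaches. In the form it leaves the angle C5-C1-C10 is 121°, at the saddle point 124°, in the form it reaches 121°. Two contacts frame the passage, one on each edge of the molecule. Where C5 passes C7, F2···H7 closes to 1.93 Å in the transition structure. At the transition state, where C6 meets C4, H6···H3 is down to 1.92 Å. The energies come next. The zero is the first minimum, in gas-phase electronic energy, except where stated. The passage costs a barrier of 9.9 kcal/mol in electronic energy. The path began from a single initial conformer. For the barrier in electronic energy the guess came to 8.5 kcal/mol, 1.4 kcal/mol too low. The same passage carries a barrier of 11.6 kcal/mol in free energy at 298 K, low modes after Grimme. The end lies at 0.3 kcal/mol in electronic energy against the start, which counts as level. The free energy of the step at 298 K comes to 0.1 kcal/mol.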